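`COC[N:7]=[N+:2]=[N-:5].Clc1cccc([C:9]#[CH:4])c1`

Two new bonds have to be made here, N7-C4 and N5-C9, in `COC[N:7]=[N+:2]=[N-:5].Clc1cccc([C:9]#[CH:4])c1>>COC[n:7]1[n:2][n:5][c:9](-c2cccc(Cl)c2)[cH:4]1`. Nothing is broken outright as drawn: N7-N2, N2-N5 and C4-C9 stay in place as links of the five-membered ring of the product.

The step drawn here, read from left to right, is a 1,3-dipolar cycloaddition of an azide to an alkyne.

Reading the drawing the way a synthetic chemist does, N7 is the azide nitrogen that carries the methoxymethyl group, and N5 is the terminal nitrogen. On the other partner, C4 is the alkyne carbon that carries the hydrogen, and C9 is the one joined to the chlorophenyl ring. So N7 ends up bonded to the carbon with the hydrogen, and N5 to the carbon with the aryl group. As drawn, the methoxymethyl group and the chlorophenyl ring come through unchanged.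

Two things stay open for anyone planning this coupling. How high is the barrier on the way to the new ring? And how much does that figure depend on the level of theory behind it?

The saddle point and the minima on both sides were optimised at B3LYP-D3(BJ)/def2-SVP in gas phase. At the saddle point, the reacting atoms N7, N2, N5, C9 and C4 form a ring of five atoms. The other two levels are single points on those structures. For the energies, unless something else is named, barriers are counted from the separated molecules and given in electronic energy, in the gas phase, at B3LYP-D3(BJ)/def2-SVP.

A barrier in a paper is always a barrier at some level, so the switch of level comes up for inspection here. Set against B3LYP-D3(BJ)/def2-SVP, PBE0-D3(BJ)/def2-SVP//B3LYP-D3(BJ)/def2-SVP moves the barrier, counted from the separated molecules, by 0.4 kcal/mol: the two values count as about the same; both barriers are in electronic energy in the gas phase.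

Now the barriers themselves. The calculation gives a barrier of 14.3 kcal/mol in electronic energy above the separated molecules at B3LYP-D3(BJ)/def2-SVP in the gas phase. The first single point brings a barrier of 13.9 kcal/mol in electronic energy above the separated molecules at PBE0-D3(BJ)/def2-SVP//B3LYP-D3(BJ)/def2-SVP in the gas phase. The second single point brings a barrier of 13.2 kcal/mol in electronic energy above the separated molecules at B3LYP-D3(BJ)/6-31G(d)//B3LYP-D3(BJ)/def2-SVP in the gas phase.

That leaves the two ends of the step, the finished ring set against the starting azide and alkyne. Here the optimised structures give a reaction energy that comes to -75.8 kcal/mol in electronic energy between the separate, relaxed molecules of the two sides at B3LYP-D3(BJ)/def2-SVP in the gas phase. Next comes a reaction energy that comes to -85.3 kcal/mol in electronic energy between the separate, relaxed molecules of the two sides at PBE0-D3(BJ)/def2-SVP//B3LYP-D3(BJ)/def2-SVP in the gas phase. The last entry is a reaction energy that comes to -76.6 kcal/mol in electronic energy between the separate, relaxed molecules of the two sides at B3LYP-D3(BJ)/6-31G(d)//B3LYP-D3(BJ)/def2-SVP in the gas phase.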